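The forecaster saw the structures, the bonds that change, the level, the medium and what was asked, and it saw no number of the calculation.

What is drawn? The step is `[F:1][C:8][F:7].N#CC[C:4]#[C:9]C(F)(F)F>>N#CC[C:4]1=[C:9](C(F)(F)F)[C@@:8]1([F:1])[F:7]`. As drawn, from left to right, this step is an addition of a singlet carbene to an alkyne (a cyclopropene forms). Partner A is `[F:1][C:8][F:7]`, which bears F1, F7 and C8, and partner B is `N#CC[C:4]#[C:9]C(F)(F)F`, which bears C4 and C9.

Which atoms take part? C8 is the carbene carbon and bears F1 and F7. C4 and C9 are the two carbons of the triple bond. C9 carries the trifluoromethyl group, and C4 carries a methylene that leads on to the cyano group. C8-C4 and C8-C9 are the two bonds that form. C4-C9 is drawn triple on the left and double on the right. The product is drawn with a three-membered ring that holds a double bond.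

How high should the barrier be? The forecaster reasoned that the carbene would be electrophilic but strongly stabilized and would need a nucleophilic pi system. It reasoned that the trifluoromethyl group and the cyano group would both draw electron density from the triple bond. It argued that alkynes should react less readily with carbenes than alkenes. The forecaster expected a barrier clearly above that of the same carbene adding to an ordinary alkene.

How long should the two forming bonds be at the transition state? The forecaster reasoned that the trifluoromethyl group would shield C9 and make positive charge there unfavourable. It expected the carbene to bond preferentially to C4, with C8-C4 the shorter forming bond and C8-C9 the longer. The forecaster judged that both distances should lie well beyond bonding range.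

Where along the path should the transition state lie? The forecaster reasoned that a stabilized carbene and a strongly exothermic reaction would leave bond formation only beginning at that point. It concluded that the alkyne should be hardly bent, the carbene hardly pyramidalized and the transition state early.

Now the calculation. Energies are given in electronic energy at ωB97X-D/def2-SVP//B3LYP-D3(BJ)/def2-SVP in the gas phase, unless something else is named, and a barrier is counted from the separated molecules. How high is the climb? It comes out as a barrier of 8.7 kcal/mol in electronic energy above the separated molecules at ωB97X-D/def2-SVP//B3LYP-D3(BJ)/def2-SVP in the gas phase. The blind forecast of 17.0 kcal/mol for the barrier in electronic energy above the separated molecules at ωB97X-D/def2-SVP//B3LYP-D3(BJ)/def2-SVP in the gas phase was 8.3 kcal/mol too high. Over the whole step the calculation has a -60.7 kcal/mol reaction energy in electronic energy between the separate, relaxed molecules of the two sides at ωB97X-D/def2-SVP//B3LYP-D3(BJ)/def2-SVP in the gas phase.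

Where do the frontier orbitals of the two partners lie? Partner A has the HOMO of partner A at -8.2 eV at B3LYP-D3(BJ)/def2-SVP and the LUMO of partner A at -2.4 eV at B3LYP-D3(BJ)/def2-SVP. Partner B has the HOMO of partner B at -8.9 eV at B3LYP-D3(BJ)/def2-SVP and the LUMO of partner B at -0.8 eV at B3LYP-D3(BJ)/def2-SVP. Between the partners, the gap from the HOMO of partner B to the LUMO of partner A at B3LYP-D3(BJ)/def2-SVP, 6.5 eV, is smaller than the gap from the HOMO of partner A to the LUMO of partner B at B3LYP-D3(BJ)/def2-SVP, 7.4 eV.

What kind of point is the saddle? The optimised structure has a single imaginary frequency of 386i cm-1. Along the path the bonds change in one stage. C8-C4 makes up 79% of the stretching of the two forming bonds in the imaginary mode, and C8-C9 makes up 21% of the stretching of the two forming bonds in the imaginary mode.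

What are the distances in that structure? The calculation places C8-C4 at 1.97 Å at the transition state. The forecast of 2.25 Å for C8-C4 was 0.28 Å too long. The other forming bond is C8-C9 at 2.57 Å. The forecast of 2.60 Å for C8-C9 was 0.03 Å too long, which counts as a hit. The path then arrives at C8-C4 at 1.46 Å at the product end of the path and C8-C9 at 1.45 Å.

The last question concerns the position of the saddle point on the path. The charges are IAO charges and the bond orders are of Wiberg's kind, in the IAO basis, at B3LYP-D3(BJ)/def2-SVP. The structure carries C8-C4 with a bond order of 0.39 at the transition state and C8-C9 with a bond order of 0.31. Beside them stands C4-C9 with a bond order of 2.42. The two bonds to fluorine show F1-C8 with a bond order of 1.09 and C8-F7 with a bond order of 1.09. C8-C4 stands at 39% of its change in bond order, and C8-C9 stands at 31% of its change in bond order. On average the two forming bonds stand at 35% of their change in bond order. The blind forecast that the transition state would be early holds: the saddle point is early. This step's reaction energy is better taken from ωB97M-V/def2-TZVP, which on the same geometries gives -51.1 kcal/mol.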